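How high is the barrier to turning the acetyl group on this molecule? Take the drawing first: `N#CCNC(=O)c1ccc(-c2ccnc(Nc3ccc(N4C[C@H:3]5C[C@@H:5](C4)[N:6]5[C:1]([CH3:2])=[O:4])cc3)n2)cc1`. One arm of it runs from a cyanomethyl amide through a benzene ring, a pyrimidine and an amino link to a second benzene ring. That ring holds a bicyclic diamine by its ring nitrogen, and the labels all sit at this far end of the molecule. N6 is the bridge of the bicycle. It is bonded to C3 and C5, and these bridgehead carbons share a methylene, which closes a four-membered ring. A six-membered ring through the aryl-bearing nitrogen completes the cage. N6 also carries C1, and C1 holds the methyl carbon C2 and the oxygen O4.

What happens here is a rotation about the carbon-nitrogen bond of a tertiary amide. The acetyl group is the part that turns, and the cage is what it turns against, with C3 and C5 on either flank of N6 and bearing the same neighbours. Behind energies and geometries stands OrbMol v2 (a neural network potential).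

The drawing leaves several questions open. Which of the flanking carbons faces O4, and does that change? How do the bond C1-N6 and the nitrogen N6 behave on the way round? Does the carbonyl group take part?

C5 and C3 trade places: C5 is on the side of O4 at the start, C3 at the end. The torsion angle O4-C1-N6-C5 is about -25° at the start, 53° at the saddle point and about 145° at the end. At the transition state the torsion angle O4-C1-N6-C3 comes to -53°; it is about -145° at the start and about 20° at the end. At the transition state C5 and C3 straddle the carbonyl plane and lean toward O4. Now look at the axis itself. At the start C1-N6 is 1.37 Å, at the transition state 1.44 Å, at the end 1.37 Å. The sum of the three bond angles at N6 goes from 344° at the start to about 330° in the transition state and to 344° at the end. Last come the bonds around C1. C1-O4 reads 1.21 Å at the saddle point, against 1.22 Å at the start and 1.22 Å at the end, and C1-C2 reads 1.50 Å at the saddle point, against 1.51 Å at the start and 1.51 Å at the end.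

What, then, does the passage cost? Energies are gas-phase electronic energy, measured from the first minimum, where nothing else is named. The molecule makes a climb of 15.1 kcal/mol in electronic energy to the saddle point, and the tally with heat and entropy included gives 16.0 kcal/mol as the free energy of activation at 298 K and one atmosphere (low modes after Grimme). A single initial conformer stands behind the barrier. Where does the turn finish?

The end lies at 0.1 kcal/mol in electronic energy against the start, which counts as level. In free energy at 298 K, end minus start is -0.3 kcal/mol. OrbMol v2 was built to copy ωB97M-V/def2-TZVPD. A last remark concerns the route itself, which here keeps the nitrogen on its starting side. Only one of the two paths over the top was followed.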